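`C[C:1]#[N+:9][N-:8]/[C:6](C)=[N:3]/c1cccc([N+](=O)[O-])c1`

The open-chain reactant carries three groups. A methyl group sits on C1, at one end of the reacting chain, and a second methyl group sits on C6. N3, at the other end, bears a benzene ring with a nitro group in the meta position. Between C1 and C6 stand N9, with a formal positive charge, and N8, with a formal negative charge. The reaction as drawn is `C[C:1]#[N+:9][N-:8]/[C:6](C)=[N:3]/c1cccc([N+](=O)[O-])c1>>C[c:1]1[n:9][n:8][c:6](C)[n:3]1-c1cccc([N+](=O)[O-])c1`.

As drawn, from left to right, this step is a ring closure of an N-imidoyl nitrile imine to a 4H-1,2,4-triazole.

One bond forms as drawn, C1-N3, and it closes a five-membered ring of C1, N9, N8, C6 and N3. In the same step, N8-C6 rises to a double bond and C6-N3 drops to a single bond, while C1-N9, a triple bond in the reactant, is a ring bond in the product. The formal charges left in the product are those of the nitro group.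

The saddle point of this step and the minima on both sides were optimised at B3LYP-D3(BJ)/def2-SVP in the gas phase, and every other level discussed here is a single point on those geometries. The comparison therefore covers one saddle point and its two minima, and it offers no ranking of the levels. How far apart do the barriers stand from one level to another, and how high is the barrier at each? What of the reaction energy?

For all that comes next, unless something else is named, an energy here is an electronic energy at B3LYP-D3(BJ)/def2-SVP in the gas phase, and a barrier is counted from the minimum at the reactant end of the path.

The basis set is the natural place to begin: B3LYP-D3(BJ)/def2-TZVP keeps the functional of the geometry's own level and takes a different basis set. Set against B3LYP-D3(BJ)/def2-SVP, B3LYP-D3(BJ)/def2-TZVP//B3LYP-D3(BJ)/def2-SVP moves the barrier, counted from the minimum at the reactant end of the path, by 0.2 kcal/mol, which counts as about the same, both in electronic energy in the gas phase. The next level, PBE0-D3(BJ)/def2-TZVP, uses that same basis set with another functional. Set against B3LYP-D3(BJ)/def2-SVP, PBE0-D3(BJ)/def2-TZVP//B3LYP-D3(BJ)/def2-SVP moves the barrier, counted from the minimum at the reactant end of the path, by 0.2 kcal/mol, which counts as about the same, both in electronic energy in the gas phase. A third functional on that basis set gives ωB97X-D/def2-TZVP. Set against B3LYP-D3(BJ)/def2-SVP, ωB97X-D/def2-TZVP//B3LYP-D3(BJ)/def2-SVP moves the barrier, counted from the minimum at the reactant end of the path, by 0.1 kcal/mol, which counts as about the same, both in electronic energy in the gas phase.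

Now for the height of the saddle point itself, in the same order of levels: on the geometries optimised at B3LYP-D3(BJ)/def2-SVP, the saddle point's and those of the minima on both sides, the barrier in electronic energy above the minimum at the reactant end of the path in the gas phase comes to 5.5 kcal/mol at B3LYP-D3(BJ)/def2-SVP, 5.3 kcal/mol at B3LYP-D3(BJ)/def2-TZVP, 5.3 kcal/mol at PBE0-D3(BJ)/def2-TZVP and 5.6 kcal/mol at ωB97X-D/def2-TZVP.

How do the two ends of the path stand to each other? The calculation gives a reaction energy in electronic energy between the minima at the two ends of the path at B3LYP-D3(BJ)/def2-SVP in the gas phase that comes to -48.1 kcal/mol. Beside it stands a reaction energy in electronic energy between the minima at the two ends of the path at B3LYP-D3(BJ)/def2-TZVP//B3LYP-D3(BJ)/def2-SVP in the gas phase that comes to -46.9 kcal/mol. Then come a reaction energy in electronic energy between the minima at the two ends of the path at PBE0-D3(BJ)/def2-TZVP//B3LYP-D3(BJ)/def2-SVP in the gas phase that comes to -52.6 kcal/mol and a reaction energy in electronic energy between the minima at the two ends of the path at ωB97X-D/def2-TZVP//B3LYP-D3(BJ)/def2-SVP in the gas phase that comes to -53.8 kcal/mol.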